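In `Br[C:5]([CH:1]=[CH2:2])=[CH2:3].C[C:4](C1CC1)=[S:7]>>C[C@:4]1(C2CC2)[CH2:3][C:5](Br)=[CH:1][CH2:2][S:7]1`, bromine sits on C5, an inner carbon of the four-carbon chain. C5 is bonded to the methylene end C3 and to C1, and C1 carries one hydrogen and is bonded to the methylene end C2. In the other molecule, C4 bears a methyl group and a cyclopropyl group and is double-bonded to a terminal sulfur, S7. The step drawn here, read from left to right, is a hetero-Diels-Alder reaction of a diene with a thiocarbonyl compound. Partner A is `[CH2:2]=[CH:1][C:5](=[CH2:3])Br`, which bears C1, C2, C3 and C5, and partner B is `C[C:4](=[S:7])C1CC1`, which bears C4 and S7.

Two bonds form, C3-C4 and C2-S7, and these close a six-membered ring containing S7, C4, C3, C5, C1 and C2. C4-S7, C3-C5 and C1-C2 each drop to a single bond, and C5-C1 rises to a double bond. The bromine stays on C5, which is now a ring carbon of that double bond. How long are the two forming bonds at the saddle point, and how far has each come? Which partner gives up electrons, what does it cost to bend each partner into shape, and how high is the barrier?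

The calculation locates an endo transition state with a single imaginary frequency of 387i cm-1, in which the reacting atoms form a ring of six atoms. The optimised structure has lengths of 2.24 Å for C3-C4 and 2.55 Å for C2-S7 at the transition state. The path ends with C3-C4 at 1.55 Å at the product end of the path and C2-S7 at 1.85 Å.

To measure how far each bond has come, by bond order is meant the Wiberg bond order in the IAO basis, by charge the IAO charge, at B3LYP-D3(BJ)/def2-SVP. C3-C4 stands at 36% of its change in bond order at the transition state, and C2-S7 stands at 33% of its change in bond order. The two forming bonds have made 34% of their change in bond order on average, and this is an early transition state. The path has a single stage.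

Which way does charge move between the partners? Partner A has given up 0.10 e of charge at the transition state, and partner B has taken up 0.10 e of charge at the transition state.

Now the energies: unless something else is named, barriers are counted from the separated molecules and given in electronic energy, in the gas phase, at ωB97X-D/def2-SVP//B3LYP-D3(BJ)/def2-SVP. The calculation arrives at a barrier of 13.1 kcal/mol at ωB97X-D/def2-SVP//B3LYP-D3(BJ)/def2-SVP in the gas phase, in electronic energy, above the separated molecules. What does the bending of each partner cost? The electronic distortion energy of partner B at B3LYP-D3(BJ)/def2-SVP in the gas phase, 9.7 kcal/mol, is smaller than that of partner A, 15.4 kcal/mol. The 15.4 kcal/mol of electronic energy to distort partner A, the 9.7 kcal/mol of electronic energy to distort partner B and the electronic interaction energy of -17.0 kcal/mol between them add up to the barrier of 8.1 kcal/mol in electronic energy above the separated molecules at B3LYP-D3(BJ)/def2-SVP in the gas phase.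

Where does the step end? The two sides of the drawn reaction are separated by a reaction energy of -40.1 kcal/mol at ωB97X-D/def2-SVP//B3LYP-D3(BJ)/def2-SVP in the gas phase, in electronic energy, between the separate, relaxed molecules of the two sides.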